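On seeing the two structures, the forecaster thought that the carbene carbon would go after the triple bond as an electrophile, with its empty orbital pointing at the pi electrons and the lone pairs on chlorine supporting that electron-poor centre. It reasoned that the willingness of the alkyne to give up electrons would govern the transition state.

The step drawn here, read from left to right, is an addition of a singlet carbene to an alkyne (a cyclopropene forms).

Partner A is `[Cl:9][C:1][Cl:6]`, which bears C1, Cl6 and Cl9, and partner B is `[CH:2]#[C:7]CC(=O)C(F)(F)F`, which bears C2 and C7.

Start with what is drawn. C2 is the terminal carbon of the triple bond and still carries its hydrogen. C7 is the inner carbon of that triple bond, and it bears a methylene group leading to a ketone that carries a trifluoromethyl group. Partner A brings C1 with its two chlorines. The product as drawn holds a three-membered ring. Two bonds form, C1-C2 and C1-C7. In the product as drawn, C2 and C7 are joined by a double bond.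

The forecaster reasoned that a triple bond would hold its pi electrons tightly, and that this should make the barrier harder to cross than for a double bond. It argued that the ketone with its trifluoromethyl group would also pull on those electrons through the chain. It expected that pull to push the barrier up a little further, while the high reactivity of the carbene should keep the climb in check. The forecaster concluded with one figure for the barrier above the complex of the two partners.

The forecaster then turned to the two new bonds. It reasoned that the terminal carbon C2 would be the easier end to reach. It thought that C7 would be harder for the carbene to get at because it bears the chain. It expected C1 to stand closer to C2 than to C7 at the transition state. The forecaster argued that both new bonds would still be long at that point and that the alkyne would be only slightly bent. It concluded that the transition state would be early, on the way to a strongly exothermic ring closure.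

Now the calculation. The level is M06-2X/def2-TZVP//B3LYP-D3(BJ)/def2-SVP in the gas phase and the energies are given in electronic energy, unless something else is named; a barrier is counted from the complex of the two partners. Does the path stop anywhere on the way to the ring? Along the path the bonds change in one stage. The saddle point has a single imaginary frequency of 330i cm-1.

How high is the climb to it? With the saddle point and the minima on both sides kept as optimised at B3LYP-D3(BJ)/def2-SVP, the barrier in electronic energy above the complex of the two partners in the gas phase comes to 4.5 kcal/mol at B3LYP-D3(BJ)/def2-SVP, 2.9 kcal/mol at B3LYP-D3(BJ)/6-31G(d), 5.5 kcal/mol at M06-2X/6-31G(d), 3.8 kcal/mol at PBE0-D3(BJ)/def2-TZVP and 7.8 kcal/mol at M06-2X/def2-TZVP. The blind forecast of 10.0 kcal/mol for the barrier in electronic energy above the complex of the two partners at M06-2X/def2-TZVP//B3LYP-D3(BJ)/def2-SVP in the gas phase was 2.2 kcal/mol too high.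

From the saddle point the path runs on to the product, with a -63.4 kcal/mol reaction energy in electronic energy between the minima at the two ends of the path at M06-2X/def2-TZVP//B3LYP-D3(BJ)/def2-SVP in the gas phase.

What does the climb consist of? The electronic distortion energy of partner B at B3LYP-D3(BJ)/def2-SVP in the gas phase, 4.5 kcal/mol, is larger than that of partner A, 0.2 kcal/mol. Against that stands an electronic interaction energy of -7.1 kcal/mol between the two distorted partners at the transition state at B3LYP-D3(BJ)/def2-SVP in the gas phase.

Next come the two new bonds in the optimised structure of the saddle point. The bond to the terminal carbon has C1-C2 at 2.60 Å at the transition state. The forecast of 2.25 Å for C1-C2 was 0.35 Å too short. The bond to the inner carbon has C1-C7 at 2.06 Å. The forecast of 2.55 Å for C1-C7 was 0.49 Å too long. The finished ring has C1-C2 at 1.46 Å at the product end of the path and C1-C7 at 1.46 Å. As for the motion across the saddle point, of the stretching of the two forming bonds in the imaginary mode, C1-C7 makes up 80%.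

The last question concerns the look of the transition state. By bond order is meant the Wiberg bond order in the IAO basis, by charge the IAO charge, at B3LYP-D3(BJ)/def2-SVP. The saddle point carries a bond order of 0.29 for C1-C2 at the transition state, a bond order of 0.34 for C1-C7 and a bond order of 2.52 for C2-C7. C1-C2 has covered 27% of the way to its product bond order, and C1-C7 has covered 32% of the way to its product bond order. On average the two forming bonds stand at 30% of their change in bond order. The blind forecast that the transition state would be early holds: this is an early transition state.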